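The drawn reaction is `O=C1CC[N+:9](=[CH2:7])[N-:6]1.C/[N:2]=[CH:5]/CC(F)(F)F>>C[N:2]1[N:6]2C(=O)CC[N:9]2[CH2:7][C@H:5]1CC(F)(F)F`. What can be read off it? N6 carries the formal negative charge and sits next to the carbonyl carbon of its ring. N9 carries the formal positive charge and holds C7, a methylene end, by a double bond. In the other partner, N2 bears a methyl group, and C5 bears a hydrogen and a methylene that leads on to the trifluoromethyl group. Two bonds form: C7-C5 and N6-N2. C7-N9 drops to a single bond, and so does C5-N2.

As drawn, from left to right, this step is a 1,3-dipolar cycloaddition of an azomethine imine to an imine. This way round is one of two ways in which these two partners could add; calculation alone does not settle which way such partners take in an experiment.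

The transition state here is endo. How high is it? A sceptic asks two things before accepting any number: which kind of energy is meant, and where does the count start? The setting, unless another is named: electronic energy, ωB97M-V/def2-TZVP//B3LYP-D3(BJ)/def2-SVP, the gas phase, with a barrier measured from the separated molecules. In that setting the calculation finds a 23.5 kcal/mol barrier above the separated molecules, in electronic energy at ωB97M-V/def2-TZVP//B3LYP-D3(BJ)/def2-SVP in the gas phase.

The vibrations are absent from that number. What do they contribute at zero point? The saddle point then carries a 25.1 kcal/mol barrier above the separated molecules, in electronic energy with zero-point energy at ωB97M-V/def2-TZVP//B3LYP-D3(BJ)/def2-SVP in the gas phase.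

Heat is the next thing to ask about. The enthalpy of activation is the heat taken up at constant pressure in going from the starting molecules to the transition state. For that quantity the saddle point carries a 24.4 kcal/mol barrier above the separated molecules, in enthalpy at ωB97M-V/def2-TZVP//B3LYP-D3(BJ)/def2-SVP in the gas phase. Going from electronic energy to enthalpy at B3LYP-D3(BJ)/def2-SVP in the gas phase moves the barrier, counted from the separated molecules, by 0.9 kcal/mol: the two values count as about the same.

What does the free energy say? The harmonic treatment brings a 38.7 kcal/mol barrier above the separated molecules, in free energy (harmonic, 1 atm) at ωB97M-V/def2-TZVP//B3LYP-D3(BJ)/def2-SVP in the gas phase. Are the low modes a concern? Their treatment leads to a 39.3 kcal/mol barrier above the separated molecules, in free energy (low modes after Grimme, 1 atm) at ωB97M-V/def2-TZVP//B3LYP-D3(BJ)/def2-SVP in the gas phase.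

And the standard state, which has to be named as well? The harmonic count now carries a 36.8 kcal/mol barrier above the separated molecules, in free energy (harmonic, 1 M) at ωB97M-V/def2-TZVP//B3LYP-D3(BJ)/def2-SVP in the gas phase, and the low-mode count carries a 37.4 kcal/mol barrier above the separated molecules, in free energy (low modes after Grimme, 1 M) at ωB97M-V/def2-TZVP//B3LYP-D3(BJ)/def2-SVP in the gas phase.

All of these start from the separated molecules. Is that the only place to start? The two partners also form a complex, and that minimum is a starting point of its own. From there the saddle point stands at a 33.0 kcal/mol barrier above the complex of the two partners, in electronic energy at ωB97M-V/def2-TZVP//B3LYP-D3(BJ)/def2-SVP in the gas phase. The free-energy count from that complex brings a 36.1 kcal/mol barrier above the complex of the two partners, in free energy (harmonic, 1 M) at ωB97M-V/def2-TZVP//B3LYP-D3(BJ)/def2-SVP in the gas phase.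

How far apart do the two zeros lie? Counted from the complex of the two partners the barrier in electronic energy at B3LYP-D3(BJ)/def2-SVP in the gas phase is 12.2 kcal/mol higher than counted from the separated molecules. Keep basis-set superposition in mind: with a double-zeta basis, partners that sit close use each other's basis functions, so the complex and the saddle point both come out a few kcal/mol too low relative to the separated molecules.

Where does the step lead? The step has a -0.4 kcal/mol reaction energy between the minima at the two ends of the path, in electronic energy at ωB97M-V/def2-TZVP//B3LYP-D3(BJ)/def2-SVP in the gas phase. The same path shows a 3.0 kcal/mol reaction energy between the minima at the two ends of the path, in electronic energy at B3LYP-D3(BJ)/def2-SVP in the gas phase.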